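Let us put both molecules on the board: `CN(C)C(=O)C[CH2:5][C:9](=O)[N:8]=[N+:7]=[N-:4]` and `COC(=O)OC[CH2:5][C:9](=O)[N:8]=[N+:7]=[N-:4]`. Each is an acyl azide. The carbonyl carbon C9 carries the methylene C5 on one side and the azide chain N8, N7, N4 on the other. For the dimethylcarbamoyl member, the labelled step is `CN(C)C(=O)C[CH2:5][C:9](=O)[N:8]=[N+:7]=[N-:4]>>CN(C)C(=O)C[CH2:5][N:8]=[C:9]=O.[N:7]#[N:4]`, and the methoxycarbonyloxy member uses the same labels. C5-N8 forms, C5-C9 and N8-N7 break, and N7 and N4 leave as dinitrogen. C9-N8 rises to a double bond in the isocyanate, and N7-N4 rises to a triple bond.

Neither C5 nor C9 carries the change. It sits further off, on the methylene next to C5. That methylene bears a dimethylcarbamoyl group, joined through its carbonyl carbon, or a methoxycarbonyloxy group, joined through an oxygen. So the varied group touches no atom that gains or loses a bond.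

The forecaster reasoned that the barrier would depend mainly on how well C5 can carry partial positive character in the transition state. The forecaster thought inductive withdrawal from C5 should raise the barrier. The forecaster argued that the carbonate oxygen would pull strongly on C5 through the intervening methylene. It reasoned that the amide carbonyl should pull only weakly because its nitrogen would donate into it. The forecaster therefore expected the dimethylcarbamoyl member to have the lower barrier, and it guessed a figure for the gap.

The level is ωB97M-V/def2-TZVP//B3LYP-D3(BJ)/def2-SVP in the gas phase and the energies are given in electronic energy, unless something else is named; a barrier is counted from the reactant at its lowest located minimum. The blind forecast that the dimethylcarbamoyl member would have the lower barrier does not hold: the barrier in electronic energy above the reactant at its lowest located minimum at ωB97M-V/def2-TZVP//B3LYP-D3(BJ)/def2-SVP in the gas phase for the dimethylcarbamoyl member, 30.2 kcal/mol, is higher than that for the methoxycarbonyloxy member, 28.9 kcal/mol. On the size of the gap, the blind forecast of 1.2 kcal/mol for the gap by which the dimethylcarbamoyl member would lie below the other, both barriers taken in electronic energy above the reactant at its lowest located minimum at ωB97M-V/def2-TZVP//B3LYP-D3(BJ)/def2-SVP in the gas phase, came out 2.5 kcal/mol too large. Read across the pair, the barrier in electronic energy above the reactant at its lowest located minimum at ωB97M-V/def2-TZVP//B3LYP-D3(BJ)/def2-SVP in the gas phase of the methoxycarbonyloxy member lies 1.3 kcal/mol below that of the dimethylcarbamoyl member.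

Now we look at each transition state, one bond at a time. For what comes next, charges are IAO charges and bond orders are Wiberg bond orders in the IAO basis, at B3LYP-D3(BJ)/def2-SVP. The varied group stands one carbon from C5. The bonds to ask about are therefore the two at C5. At that carbon, C5-C9 and C5-N8 are about equally far along at the transition state of the methoxycarbonyloxy member.

Then comes N8-N7, the bond that breaks to release dinitrogen. At the transition state of the dimethylcarbamoyl member, N8-N7 is further along than C5-N8, and at the transition state of the dimethylcarbamoyl member, C5-C9 is less advanced than N8-N7. At the transition state of the methoxycarbonyloxy member, C5-N8 is less advanced than N8-N7, and at the transition state of the methoxycarbonyloxy member, C5-C9 is less advanced than N8-N7.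

Stepping back to the whole saddle point, the transition state is early in both members. Atom by atom and bond by bond, the two members are about the same in the share of its change in bond order that C5-N8 has made, the share of its change in bond order that C5-C9 has made, the share of its change in bond order that N8-N7 has made, the charge on C5, the charge on C9, the charge on N8 and the charge on N7, all at the transition state.

We turn to where the step ends, with the isocyanate and dinitrogen apart, and there the reaction energy in electronic energy between the separate, relaxed molecules of the two sides at ωB97M-V/def2-TZVP//B3LYP-D3(BJ)/def2-SVP in the gas phase for the dimethylcarbamoyl member, -51.5 kcal/mol, and that for the methoxycarbonyloxy member, -52.3 kcal/mol, are about the same.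

Finally, we go back to the geometry optimisation, where the barrier in electronic energy above the reactant at its lowest located minimum at B3LYP-D3(BJ)/def2-SVP in the gas phase for the dimethylcarbamoyl member, 38.7 kcal/mol, is higher than that for the methoxycarbonyloxy member, 37.3 kcal/mol.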